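The pentafluorophenyl member: `Fc1c(F)c(F)c([C:5]#[N+:7][CH2-:8])c(F)c1F.C[C:1](C(F)(F)F)=[O:6]>>C[C@:1]1(C(F)(F)F)[C:5](c2c(F)c(F)c(F)c(F)c2F)=[N:7][CH2:8][O:6]1`. The 3-methoxyphenyl member: `COc1cccc([C:5]#[N+:7][CH2-:8])c1.C[C:1](C(F)(F)F)=[O:6]>>COc1cccc([C:5]2=[N:7][CH2:8][O:6][C@@:1]2(C)C(F)(F)F)c1`. The two reactions shown share their class: either one, taken from left to right as drawn, is a 1,3-dipolar cycloaddition of a nitrile ylide to a carbonyl group.

Same in both: the carbonyl partner on the left and the reacting frame of the ylide. The partner carries a methyl group and a trifluoromethyl group on its carbonyl carbon C1, and O6 is double-bonded to C1. Beside it stands the nitrile ylide, a chain of three atoms: C5 triple-bonded to N7, N7 with the formal plus charge, C8 the methylene end with the formal minus charge. Each left-hand side is two separate molecules. Each right-hand side is one neutral molecule with a five-membered ring. The ring runs C1, C5, N7, C8, O6 and back to C1. C5-C1 forms, and C8-O6 forms. C1-O6 drops to a single bond. The drawn triple bond of the chain appears as a double bond in the ring, and both formal charges are gone.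

The one group that is changed is the aryl group on C5: pentafluorophenyl in one member, 3-methoxyphenyl in the other. On both sides of each reaction it sits directly on C5, an atom whose bonds change. In the pentafluorophenyl member the fluorines stand on the five ring carbons that are not bonded to C5, further off. In the 3-methoxyphenyl member the methoxy group stands on a meta ring carbon, also further off.

For both members the reaction energy is taken between the separate, relaxed molecules of the two sides, right-hand side less left-hand side; only the kind of energy changes; level and medium stay B3LYP-D3(BJ)/def2-SVP and the gas phase; reaction energies are ranked with their signs, the more negative being the lower, and not ranked at 1.0 kcal/mol or less apart; reactants and products keep the structures optimised at B3LYP-D3(BJ)/def2-SVP, where their harmonic frequencies are computed as well; the conditions behind a free energy are an ideal gas at 1 atm for each molecule, and 298.15 K; a product that is one molecule has less free motion than the two reactants had, and only the free energy counts that loss of entropy. In electronic energy the pentafluorophenyl member shows a reaction energy of -57.8 kcal/mol, the 3-methoxyphenyl member one of -59.6 kcal/mol; the two differ by 1.8 kcal/mol, with the 3-methoxyphenyl member the lower. In free energy the reaction energy of the pentafluorophenyl member is -37.1 kcal/mol and that of the 3-methoxyphenyl member -38.7 kcal/mol, so that the 3-methoxyphenyl member lies 1.6 kcal/mol lower. Run the 3-methoxyphenyl member's reaction forwards and the pentafluorophenyl member's backwards, on paper: the energy of that exchange is the 3-methoxyphenyl member's reaction energy less the pentafluorophenyl member's. From electronic energy to free energy, +20.7 kcal/mol is the shift of the pentafluorophenyl member's reaction energy and +20.9 kcal/mol that of the 3-methoxyphenyl member's; the difference was -1.8 kcal/mol and becomes -1.6 kcal/mol: a change of 0.2 kcal/mol. For this class the count runs over 38 pairs, which draw on 39 reactions: a pair's difference changes by a median of 0.6 kcal/mol, against 19.7 kcal/mol for a reaction energy alone, both as sizes; in eight pairs out of ten the change is 0.8 kcal/mol or less; for the 26 pairs that can be ranked in electronic energy, the ranking in free energy is the same in 20, reversed in none and too close to call in 6; this pair is one of the pairs counted for the class. In the case of one more pair from this class, take the difference as it stands in electronic energy and use that value in free energy: eight pairs out of ten stay within 0.8 kcal/mol; the ranking is kept in 20 of 26 ranked pairs; a difference changes by 0.6 kcal/mol in the median, a reaction energy on its own shifts by 19.7 kcal/mol: at least twice as much; the accuracy of the harmonic treatment is not what these counts test. Carried over unchanged, this pair's difference would be off by 0.2 kcal/mol, within the 0.8 kcal/mol allowed; the ranking is the same both times: the 3-methoxyphenyl member lies lower in electronic energy and in free energy.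

How often such an estimate holds was counted on some computed cases of the class; for further cases it may hold less often.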